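On seeing `COC(=O)[N:8]=[N+:5]=[N-:2].CN(C)C(=O)[CH:3]=[CH2:4]>>COC(=O)[N:8]1[N:5]=[N:2][C@H:3](C(=O)N(C)C)[CH2:4]1`, the forecaster thought of an azide adding across the double bond of an alkene to close a ring. As drawn, from left to right, this step is a 1,3-dipolar cycloaddition of an azide to an alkene. Partner A is `COC(=O)[N:8]=[N+:5]=[N-:2]`, which bears N2, N5 and N8, and partner B is `[CH2:4]=[CH:3]C(=O)N(C)C`, which bears C3 and C4.

What can be read from the drawing alone? N8 carries the methoxycarbonyl group, C3 carries the dimethylamide group, and C4 is the methylene end of the alkene. N8-C4 and N2-C3 must form. C4-C3 drops to a single bond, and N8-N5 drops to a single bond. The drawn product holds a ring of five atoms: N8, N5, N2, C3 and C4.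

Three questions open up at this point: how long the new bonds are at the saddle point, what that point looks like, and how high it lies. The forecaster mistook N2 for the more nucleophilic end, which in an azide is the substituted nitrogen, here N8. It also reasoned that C3 would carry the substituent able to stabilise partial charge. The forecaster concluded that N2-C3 would be the tighter contact at the saddle point, with N8-C4 the longer one. The forecaster pictured both new bonds still long and the azide only partly bent, and it concluded that the transition state would be central. The forecaster reasoned that the addition would be not very fast, since two bonds had to form while the azide bent. It guessed a figure for the barrier from this.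

Is there a saddle point for this step at all? The calculation locates one, with a single imaginary frequency of 343i cm-1, and the path runs in one stage. What, then, is the length of each contact there? The optimised structure has N8-C4 measuring 2.10 Å at the transition state. The forecast of 2.50 Å for N8-C4 proved 0.40 Å too long. Turning to the other new bond, the same structure has N2-C3 measuring 2.25 Å. The forecast of 2.20 Å for N2-C3 proved 0.05 Å too short, which counts as a hit. For scale, the ring then closes with N8-C4 measuring 1.47 Å at the product end of the path and N2-C3 measuring 1.49 Å.

Lengths need a yardstick, and bond orders supply one. Charges are IAO charges and bond orders are Wiberg bond orders in the IAO basis, at B3LYP-D3(BJ)/def2-SVP. The new bonds stand at a bond order of 0.34 for N8-C4 at the transition state and a bond order of 0.31 for N2-C3. Within the azide chain the saddle point has a bond order of 1.37 for N8-N5 and a bond order of 2.17 for N5-N2. On the alkene side the calculation has a bond order of 1.53 for C4-C3. On average the two forming bonds stand at 33% of their change in bond order. The blind forecast that the transition state would be central does not hold: this is an early transition state.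

What remains is the energy, and a sceptic wants to know what it is made of. What follows is electronic energy at ωB97X-D/def2-TZVP on geometries from B3LYP-D3(BJ)/def2-SVP in the gas phase, with each barrier counted from the separated molecules, wherever nothing else is named. Which partner pays for reaching the saddle point? The electronic distortion energy of partner A at B3LYP-D3(BJ)/def2-SVP in the gas phase, 20.2 kcal/mol, is larger than that of partner B, 4.9 kcal/mol. Against that stands an electronic interaction energy of -15.5 kcal/mol between the two distorted partners at the transition state at B3LYP-D3(BJ)/def2-SVP in the gas phase. Which pair of frontier orbitals lies closer? The gap from the HOMO of partner A to the LUMO of partner B at B3LYP-D3(BJ)/def2-SVP, 7.0 eV, is larger than the gap from the HOMO of partner B to the LUMO of partner A at B3LYP-D3(BJ)/def2-SVP, 5.1 eV. Does charge cross between the partners? Partner A has taken up 0.05 e of charge at the transition state. And what does the whole step deliver? The two sides are separated by a reaction energy of -30.2 kcal/mol at ωB97X-D/def2-TZVP//B3LYP-D3(BJ)/def2-SVP in the gas phase, in electronic energy, between the separate, relaxed molecules of the two sides.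

Now the height of the climb, and how much it depends on the method chosen. The barrier in electronic energy above the separated molecules in the gas phase, always with the saddle point and the minima on both sides as optimised at B3LYP-D3(BJ)/def2-SVP, comes to 9.5 kcal/mol at B3LYP-D3(BJ)/def2-SVP, 15.4 kcal/mol at B3LYP/6-31G(d), 8.9 kcal/mol at B3LYP-D3(BJ)/6-31G(d), 13.3 kcal/mol at PBE0-D3(BJ)/def2-TZVP and 18.4 kcal/mol at ωB97X-D/def2-TZVP. The blind forecast of 21.0 kcal/mol for the barrier in electronic energy above the separated molecules at ωB97X-D/def2-TZVP//B3LYP-D3(BJ)/def2-SVP in the gas phase proved 2.6 kcal/mol too high.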